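`O=C(O)C[C@@H](NC(=O)CN(C(=O)c1cccc(C2CCNCC2)c1)C1CC1)[C:8]#[CH:9].C1CCC([N:6]=[N+:7]=[N-:1])CC1`

As drawn, the alkyne carbon C9 carries only hydrogen, the alkyne carbon C8 carries a carbon that bears an amide nitrogen and a carboxylic acid arm, and the azide nitrogen N6 carries the cyclohexyl ring, with N7 in the middle of the azide and N1 at its open end: `O=C(O)C[C@@H](NC(=O)CN(C(=O)c1cccc(C2CCNCC2)c1)C1CC1)[C:8]#[CH:9].C1CCC([N:6]=[N+:7]=[N-:1])CC1>>O=C(O)C[C@@H](NC(=O)CN(C(=O)c1cccc(C2CCNCC2)c1)C1CC1)[c:8]1[cH:9][n:6](C2CCCCC2)[n:7][n:1]1`. The reaction is a cycloaddition of an azide to a terminal alkyne that gives the 1,4-triazole. C9-N6 and C8-N1 are the new bonds, and in the product C8, C9, N6, N7 and N1 belong to one triazole ring.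

The forecaster was given the drawings, the changing bonds, the method and what was asked, and no number. The forecaster reasoned that the main cost would be bending the linear azide and the linear alkyne and breaking the alkyne pi bond. It judged that the alkyl groups on either side would offer little electronic help. The forecaster expected a barrier like that of a simple alkyl azide with a simple terminal alkyne. It reasoned that the azide would nestle against the large substrate, and that some of that stabilisation would be lost at the transition state. That loss should push the barrier up slightly. The forecaster expected C9-N6 to be the more advanced bond at the transition state, with only hydrogen on C9 and with the substituted azide nitrogen going ahead. It expected C8-N1 to be held back by the groups at C8 and by the lower nucleophilicity of N1. Both geometries and energies were taken from OrbMol v2 (a neural network potential). The potential stands in for ωB97M-V/def2-TZVPD. A small network taught on like steps at the potential's target DFT level corrected geometries and energies alike.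

How long are the forming bonds at the transition state? The optimised structure shows lengths of 2.17 Å for C9-N6 and 2.08 Å for C8-N1 at the saddle. The guess of 2.06 Å for C9-N6 ended up 0.11 Å too short. On the bond to the substituted carbon, the guess of 2.24 Å for C8-N1 came out 0.16 Å too long.

What do the bond orders say about this one structure? GFN2-xTB provided the Wiberg bond orders and the charges. The forming bonds carry a bond order of 0.27 for C9-N6 at the saddle point and a bond order of 0.30 for C8-N1. Within the alkyne unit the computation yields a bond order of 2.56 for C9-C8, and within the azide unit a bond order of 1.49 for N6-N7 and a bond order of 2.03 for N7-N1.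

What is the barrier? For the energies, values are gas-phase electronic energy, measured from the complex of both partners. The computation returns a 25.9 kcal/mol barrier. The blind forecast of 22.0 kcal/mol for the barrier was 3.9 kcal/mol too low. The step closes with a reaction energy that comes to -73.3 kcal/mol from start to end of the path. One arrangement and conformer of the partners was followed, and a lower one may exist.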